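`C[n:8]1[n:5][n:1][c:6](-c2ccc(-c3cc(F)cc(F)c3)o2)[n:3]1`

No bond has to be made between atoms that were apart; the two bonds that have to break are C6-N1 and N8-N5, as drawn in `C[n:8]1[n:5][n:1][c:6](-c2ccc(-c3cc(F)cc(F)c3)o2)[n:3]1>>C[N-:8][N+:3]#[C:6]c1ccc(-c2cc(F)cc(F)c2)o1.[N:5]#[N:1]`.

As drawn, from left to right, this step is a loss of dinitrogen from a 2-substituted tetrazole to a nitrile imine.

On the left stands one molecule, `C[n:8]1[n:5][n:1][c:6](-c2ccc(-c3cc(F)cc(F)c3)o2)[n:3]1`. Its five-membered ring holds four nitrogens and one carbon, in the sequence N8, N5, N1, C6, N3, and N3 closes back onto N8. No atom of this molecule carries a formal charge. N8 bears a methyl group. C6 bears a furan ring, linked through one of the two furan carbons next to the oxygen. The other carbon next to that oxygen bears a phenyl ring with two fluorine atoms, each meta to the link.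

On the right stand two molecules. One is `[N:5]#[N:1]`, dinitrogen, made of N5 and N1, with N5-N1 drawn as a triple bond. N5 has left its partner N8, and N1 has left its partner C6, which leaves each of these two nitrogens with one neighbour. The other molecule is `C[N-:8][N+:3]#[C:6]c1ccc(-c2cc(F)cc(F)c2)o1`, an open chain in which C6, N3 and N8 are linked in that sequence. C6-N3 is drawn as a triple bond and N3-N8 as a single bond. N3 has no substituent of its own and carries a formal positive charge. N8, with the methyl group and N3 as its neighbours, carries a formal negative charge. C6 has N3 and the furan carbon as its neighbours.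

Reaction energies are differences between the separate, relaxed molecules of the two sides; all energies are electronic energies in the gas phase; one set of geometries, optimised at B3LYP-D3(BJ)/def2-SVP, serves both levels. At B3LYP/def2-SVP this step's reaction energy is 20.9 kcal/mol; at B3LYP-D3(BJ)/def2-SVP it is 24.4 kcal/mol: a shift of +3.5 kcal/mol. Among the 274 steps counted for this class, the shift has a median of +3.6 kcal/mol, eight of ten from +2.9 kcal/mol to +4.3 kcal/mol; among those counted, this step lies inside that span. For a further step in this class, the estimate of the reaction energy at B3LYP-D3(BJ)/def2-SVP is the value at B3LYP/def2-SVP plus 3.6 kcal/mol, usually to within 0.7 kcal/mol, as far as that span reaches from the median; that margin is on the change of level alone. For this step the rule yields 20.9 kcal/mol plus 3.6 kcal/mol, that is 24.5 kcal/mol; the value computed at B3LYP-D3(BJ)/def2-SVP is 24.4 kcal/mol; the difference, 0.1 kcal/mol, is inside the margin.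

How often such an estimate holds was counted on some computed cases of the class; for further cases it may hold less often.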